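Take this step and read the groups on the reacting atoms as you go: `O/[CH:2]=[CH:8]\O.C/[N:4]=[CH:9]/N>>C[N:4]1[C@H:8](O)[C@H:2](O)[C@H:9]1N`. A carbon-carbon bond forms, a carbon-nitrogen bond forms, a carbon-carbon double bond becomes a single bond and a carbon-nitrogen double bond becomes a single bond: this step and the other members of its class, steps that start from two molecules, taken from a public data set and computed anew, share this pattern of bonds. Membership goes by the changing bonds and by which of them share an atom, not by what else the molecules bear; the largest member has 10 non-hydrogen atoms. What are the two molecules? The one holding C2 and C8 is a two-carbon alkene: each of those carbons carries one hydroxyl group and one hydrogen, and the two hydroxyl groups are drawn on the same side of the double bond. The other molecule is an imine: N4 bears a methyl group, and C9 bears an amino group and one hydrogen. Which atoms meet? C9-C2 forms, joining the imine carbon to one alkene carbon, and N4-C8 forms, joining the imine nitrogen to the other alkene carbon. You can now place the groups: the amino group stands on an atom of the new carbon-carbon bond, the methyl group on an atom of the new carbon-nitrogen bond, and a hydroxyl group on each alkene carbon. What of the two double bonds? C8-C2 drops to a single bond, and C9-N4 drops to a single bond. What do you get? The product is a four-membered ring of one nitrogen and three carbons, with three stereocentres drawn. In it, N4 has three carbon neighbours, and C2 is bonded to both C8 and C9. The geometries come from B3LYP-D3(BJ)/def2-SVP; the barriers, electronic energies in the gas phase, count from the separated molecules. This step's barrier is 65.8 kcal/mol at B3LYP/def2-SVP and 59.1 kcal/mol at B3LYP-D3(BJ)/def2-SVP: it moves by -6.7 kcal/mol. Among the 85 steps of its class computed alike the median move is -7.2 kcal/mol; between -8.4 kcal/mol and -5.9 kcal/mol lie eight of ten: this step lies inside that span. For a next step of this class computed alike, add the class's median to its barrier at B3LYP/def2-SVP and allow 1.3 kcal/mol either way for the barrier at B3LYP-D3(BJ)/def2-SVP: the sum lay that near in eight of ten or more of the steps counted. If nothing is added, this step's barrier at B3LYP/def2-SVP is 6.7 kcal/mol off the one at B3LYP-D3(BJ)/def2-SVP; the sum with the median, 58.6 kcal/mol, is 0.5 kcal/mol off, within the allowance. This step is itself among the 85 steps counted.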